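Take only what the drawing settles. In `N#CC[N:2]=[N+:4]=[N-:3]` the cyanomethyl group sits on N2, N4 stands in the middle of the azide chain, and N3 at its far end bears no group. In `Brc1ccc(C[C:1]#[CH:8])cc1` the benzyl arm with its bromine-bearing ring sits on C1, and C8, the terminal alkyne carbon, bears one hydrogen. Each partner thus has one end with a group and one end without.

What has to be known next is which end meets which. Two bonds form on either path, and the drawing allows two pairings. In `N#CC[N:2]=[N+:4]=[N-:3].Brc1ccc(C[C:1]#[CH:8])cc1>>N#CC[n:2]1[n:4][n:3][c:1](Cc2ccc(Br)cc2)[cH:8]1`, N2-C8 and N3-C1 form, and the substituted carbon ends up at the terminal nitrogen. In `N#CC[N:2]=[N+:4]=[N-:3].Brc1ccc(C[C:1]#[CH:8])cc1>>N#CC[n:2]1[n:4][n:3][cH:8][c:1]1Cc1ccc(Br)cc1`, N2-C1 and N3-C8 form, and the substituted carbon ends up at the substituted nitrogen, with the cyanomethyl and benzyl groups on neighbouring ring atoms. Either way the product holds a five-membered triazole ring.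

Can the structures alone choose between these pairings? The forecaster reasoned that both partners were nearly unpolarized and that small effects would decide the orientation. The forecaster argued that bringing C1 with its benzyl arm to N2 with its cyanomethyl arm would cost something. The forecaster mistook N3 for the more nucleophilic end, which in an azide is the substituted nitrogen, and thought that C1 would be the slightly more electrophilic carbon. On that premise, both influences should point to the pairing of N3 with C1. The forecaster expected that the substituted carbon at terminal nitrogen path would have the lower barrier, and that the margin would be modest.

A word on terms: the level is ωB97M-V/def2-TZVP//B3LYP-D3(BJ)/def2-SVP in the gas phase, the energies are given in electronic energy and a barrier is counted from the separated molecules, unless something else is named. The blind forecast that the substituted carbon at terminal nitrogen path would have the lower barrier does not hold: the barrier in electronic energy above the separated molecules at ωB97M-V/def2-TZVP//B3LYP-D3(BJ)/def2-SVP in the gas phase on the substituted carbon at substituted nitrogen path, 15.8 kcal/mol, is lower than that on the substituted carbon at terminal nitrogen path, 19.5 kcal/mol. The size of the gap is the next matter: the blind forecast of 1.2 kcal/mol for the gap by which the substituted carbon at terminal nitrogen path would lie below the other, both barriers taken in electronic energy above the separated molecules at ωB97M-V/def2-TZVP//B3LYP-D3(BJ)/def2-SVP in the gas phase, came out 4.9 kcal/mol too large.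

What remains to be known is the shape of each saddle point. Ahead of any talk of charges or of progress along a bond, the bond orders are of Wiberg's kind, in the IAO basis and the charges are IAO charges, at B3LYP-D3(BJ)/def2-SVP. In the calculation, the forming ring of one path has lengths of 2.22 Å for N2-C8 and 2.18 Å for N3-C1 at the transition state of the substituted carbon at terminal nitrogen path. Are those two bonds in balance? At the transition state of the substituted carbon at terminal nitrogen path, N3-C1 and N2-C8 are about equally far along. On the other path, N3-C8 at the transition state of the substituted carbon at substituted nitrogen path, 2.08 Å, is shorter than N2-C1, 2.27 Å. How near do the saddle points stand to the starting molecules? The transition state is early in both paths.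

With the geometries in view, the gap can be stated on its own. The barrier in electronic energy above the separated molecules at ωB97M-V/def2-TZVP//B3LYP-D3(BJ)/def2-SVP in the gas phase of the substituted carbon at terminal nitrogen path lies 3.7 kcal/mol above that of the substituted carbon at substituted nitrogen path. The substituted carbon at substituted nitrogen path is favoured over the substituted carbon at terminal nitrogen path, of the paths computed.

Do the charges separate the two saddle points? Take the terminal nitrogen: the charge on N3 at the transition state of the substituted carbon at substituted nitrogen path, -0.13 e, and that at the transition state of the substituted carbon at terminal nitrogen path, -0.15 e, are about the same. The substituted nitrogen comes next, with N2 with a charge of -0.23 e at the transition state of the substituted carbon at substituted nitrogen path on one path and N2 with a charge of -0.21 e at the transition state of the substituted carbon at terminal nitrogen path on the other. Then the alkyne carbons. One saddle point shows C1 with a charge of 0.01 e at the transition state of the substituted carbon at substituted nitrogen path and C8 with a charge of -0.22 e. The other shows C1 with a charge of -0.03 e at the transition state of the substituted carbon at terminal nitrogen path and C8 with a charge of -0.19 e.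

What about the two products? The reaction energy in electronic energy between the separate, relaxed molecules of the two sides at ωB97M-V/def2-TZVP//B3LYP-D3(BJ)/def2-SVP in the gas phase on the substituted carbon at terminal nitrogen path, -74.2 kcal/mol, is higher than that on the substituted carbon at substituted nitrogen path, -77.1 kcal/mol.

A last question: what do the barriers come to at the level used for the geometries? The barrier in electronic energy above the separated molecules at B3LYP-D3(BJ)/def2-SVP in the gas phase on the substituted carbon at terminal nitrogen path, 13.4 kcal/mol, is higher than that on the substituted carbon at substituted nitrogen path, 9.0 kcal/mol.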